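At the reactant end of the path every bond still stands as drawn. The whole change reads `O=Cc1ccc[c:9]([N+:2]#[C-:5])c1>>O=Cc1ccc[c:9]([C:5]#[N:2])c1`. As drawn, from left to right, this step is a rearrangement of an isocyanide to a nitrile.

Start with the left-hand molecule. It is a benzene ring with two substituents, an aldehyde group and an isocyano group, and they sit meta to each other, with one ring carbon bearing hydrogen between them. The isocyano group hangs on the ring carbon C9 and is attached through nitrogen. C9 is bonded to N2, N2 is joined by a triple bond to C5, and C5 is the terminal atom, with nothing else on it. As drawn, N2 carries a formal positive charge and C5 a formal negative charge, and the molecule as a whole is neutral.

Now the right-hand molecule. The ring and the aldehyde group are untouched and stay meta to each other, but the substituent on C9 is now a cyano group. C9 is bonded to C5, C5 is joined by a triple bond to N2, and N2 is the terminal atom. Both formal charges have gone from the drawing. Count the atoms on each side and the tally is identical: nothing enters and nothing leaves.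

Two bonds change, and both of them sit on C9. C9-C5 forms. C9-N2 breaks. The two-atom group stays whole, with a triple bond drawn between its atoms on both sides of the arrow. What differs is which of its two ends is attached to the ring.

What does the step carry at the reacting atoms? C5 and N2 bear no substituent on either side of the arrow. C9 is itself a member of the aromatic ring and bears no hydrogen. The two ring carbons next to C9 each bear one hydrogen. The one other substituent on the ring is the aldehyde group, on the carbon two ring bonds away from C9. That group keeps its carbon-oxygen double bond and its hydrogen on both sides of the arrow.

How far a bond has come means the share that it has made of its change in Wiberg bond order between the path's two ends; energies are electronic, at B3LYP-D3(BJ)/def2-SVP, in the gas phase, counted from the minimum at the reactant end of the path. The step has a barrier of 42.2 kcal/mol and a reaction energy of -19.1 kcal/mol. At the saddle point C9-C5 measures 1.64 Å (bond order 0.68) and C9-N2 measures 1.78 Å (bond order 0.45). On the mean the two forming and breaking bonds have come 60% of their way at the saddle point; the 195 steps of its class computed alike show a median of 61%, eight of ten between 53% and 62%: this step lies inside that span. Three classes computed alike, in the order of their median reaction energies, each with that median and with the median of how far the bonds have come at its saddle points: a 1,3-dipolar cycloaddition of a sulfine (a thiocarbonyl oxide) to an alkyne, 405 steps: -57.5 kcal/mol, 30%; this step's class, 195 steps: -19.3 kcal/mol, 61%; a four-electron ring opening of a 1-azetine, 284 steps: -6.2 kcal/mol, 46%. On a next step of this step's class allow for 8 points to either side of the class's median: eight of ten or more of its steps lie within that. At the more reliable ωB97M-V/def2-TZVP the median reaction energy for the 1,3-dipolar cycloaddition of a sulfine to an alkyne would be about -50 kcal/mol in place of -57.5 kcal/mol.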